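`N#CC[N:5]=[N+:9]=[N-:2].C/[CH:1]=[CH:3]\CO>>C[C@H:1]1[N:5](CC#N)[N:9]=[N:2][C@H:3]1CO`

`N#CC[N:5]=[N+:9]=[N-:2].CC/[CH:3]=[CH:1]\C>>CC[C@H:3]1[N:2]=[N:9][N:5](CC#N)[C@H:1]1C`

One class holds both reactions shown: taken from left to right as drawn, either one is a 1,3-dipolar cycloaddition of an azide to an alkene.

The hydroxymethyl member and the ethyl member share one left-hand partner, the azide `N#CC[N:5]=[N+:9]=[N-:2]`, whose chain of three nitrogen atoms runs N5, N9, N2, with the cyanomethyl group on N5. The second partner on the left-hand side of each member is an alkene with a double bond between C1 and C3 and a methyl group on C1. The right-hand side of each member is one molecule built on a ring of five atoms, running C1, N5, N9, N2, C3. Two bonds form, N5-C1 and N2-C3. The C1-C3 double bond drops to a single bond, and the N5-N9 double bond drops to a single bond. The formal charges on N9 and N2 of the azide are gone on the right-hand side. The one group that changes is the substituent on C3: a hydroxymethyl group in the hydroxymethyl member, an ethyl group in the ethyl member. On the left-hand side it sits directly on C3, an alkene carbon, and on the right-hand side it sits directly on C3, a ring carbon bonded to N2. The oxygen atom of the hydroxymethyl group and the terminal carbon of the ethyl group each stand one carbon away from C3.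

Neither kind of energy has structures of its own: structures and harmonic frequencies are those of B3LYP-D3(BJ)/def2-SVP; a reaction energy is, for both members, the difference between the separate, relaxed molecules of the two sides, left-hand side subtracted from right-hand side; what is compared throughout is the reaction energy at B3LYP-D3(BJ)/def2-SVP in the gas phase; lower means more negative or less positive, and a lower member is named only where the two differ by more than 1.0 kcal/mol; the conditions behind a free energy are an ideal gas at 1 atm for each molecule, and 298.15 K; where two molecules become one, the free motion of two is traded for vibration in one, and the entropy so lost puts the reaction energy in free energy above the electronic one.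

In electronic energy the hydroxymethyl member shows a reaction energy of -34.3 kcal/mol, the ethyl member one of -32.6 kcal/mol; the two differ by 1.7 kcal/mol, with the hydroxymethyl member the lower.

For the reaction energy in free energy the calculation returns -15.8 kcal/mol for the hydroxymethyl member and -13.9 kcal/mol for the ethyl member: a difference of 1.9 kcal/mol, and the hydroxymethyl member lies lower.

The ethyl member's reaction energy less the hydroxymethyl member's equals the energy of an exchange on paper, in which the ethyl member's reaction runs forwards and the hydroxymethyl member's backwards.

The hydroxymethyl member's reaction energy shifts by +18.5 kcal/mol between electronic energy and free energy; the ethyl member's shifts by +18.7 kcal/mol; the difference reads +1.7 kcal/mol in electronic energy and +1.9 kcal/mol in free energy and so changes by 0.2 kcal/mol.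

From 505 reactions of this class 490 pairs were formed and counted: the median sizes are 17.6 kcal/mol for the shift of a reaction energy and 0.4 kcal/mol for the change of a difference; in eight pairs out of ten the change stays at 0.7 kcal/mol or less; for the 350 pairs that can be ranked in electronic energy, the ranking in free energy is the same in 320, reversed in 1 and too close to call in 29; that count includes this pair.

If the pair is a new one of this class, estimate the difference in free energy by the one in electronic energy; eight times out of ten the two lie within 0.7 kcal/mol; the ranking is kept in 320 of 350 ranked pairs; single reaction energies are shifted at least twice as much, 17.6 kcal/mol against 0.4 kcal/mol in the median; the counts compare one setting with the other and give no verdict on the harmonic treatment.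

The rule, applied to this pair, misses by 0.2 kcal/mol, within the 0.7 kcal/mol allowed; the ranking is the same both times: the hydroxymethyl member lies lower in electronic energy and in free energy.

How often such an estimate holds was counted on some computed cases of the class; for further cases it may hold less often.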